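The question is which bonds change in the step below and what barrier the calculation gives for it. In the reactant `C[C:1]1=[C:9](c2ccoc2)[N:5](C)[C:7](=[O:3])[C:8]1=O`, the ring has five members: C1 bears a methyl group, C9 a furan ring bound through one of its carbons, N5 a second methyl group, C7 the carbonyl oxygen O3, and C8 another carbonyl oxygen. The products are `C[C:1](/[C:9](c1ccoc1)=[N:5]/C)=[C:8]=O` and `[C-:7]#[O+:3]`. As drawn, from left to right, this step is a loss of carbon monoxide from a pyrrole-2,3-dione to an imidoylketene. C7 stands between N5 and C8, and N5-C7 and C7-C8 both break. C7 and O3 make up the smaller product, in which C7-O3, a double bond in the reactant, is drawn as a triple bond, with a formal negative charge on C7 and a formal positive charge on O3. The ring opens to a chain of N5, C9, C1 and C8. In this chain N5-C9 rises to a double bond, C1-C9 drops to a single bond, and C8-C1 rises to a double bond. C8 carries two double bonds in the open product, one to C1 and one to its oxygen, and C9 is the imine carbon. Every structure stays as optimised in the gas phase; a solvent model changes the energy alone; barriers are heights above the reactant at its lowest located minimum; all barriers rest on electronic energies from B3LYP-D3(BJ)/def2-SVP. For this step a barrier of 51.9 kcal/mol in the gas phase stands beside one of 54.7 kcal/mol in a conductor-like polarizable continuum model of toluene: a change of +2.8 kcal/mol. Among the steps counted for the class, 245 in all, a median shift of +2.8 kcal/mol is found, and a span of +2.1 kcal/mol to +3.2 kcal/mol for eight of ten; this step belongs to those counted and lies within that span. As for a further step of this class, the barrier in the conductor-like model of toluene is estimated as the one in the gas phase plus 2.8 kcal/mol; that estimate has a margin of 0.7 kcal/mol, the farthest that the span runs from its median; such a margin leaves the continuum model's own error aside. For the step at hand, 51.9 kcal/mol plus 2.8 kcal/mol gives 54.7 kcal/mol, the very value computed in the conductor-like model of toluene, to the tenth; without the 2.8 kcal/mol of the rule the gap is 2.8 kcal/mol.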